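`Clc1ccc(/[CH:6]=[S+:7]/[O-:4])cc1.FC(F)(F)[C:2]#[CH:5]>>FC(F)(F)[C:2]1=[CH:5][C@H:6](c2ccc(Cl)cc2)[S:7][O:4]1`

`Clc1ccc(/[CH:6]=[S+:7]/[O-:4])cc1.OC[C:2]#[CH:5]>>OC[C:2]1=[CH:5][C@H:6](c2ccc(Cl)cc2)[S:7][O:4]1`

The pair shown is made of two reactions of a single class: from left to right as drawn, a 1,3-dipolar cycloaddition of a sulfine (a thiocarbonyl oxide) to an alkyne each time.

Both the trifluoromethyl member and the hydroxymethyl member start from the same sulfine: its carbon C6 carries a hydrogen and a para-chlorophenyl ring and is double-bonded to S7, and S7 carries O4. The sulfur is drawn with a positive charge and the oxygen with a negative one. On the left-hand side of each reaction, that sulfine stands beside a terminal alkyne with a hydrogen on C5 and the varied group on C2. On the right-hand side of each stands a single molecule, a five-membered ring made of C2, C5, C6, S7 and O4, and the formal charges are gone.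

The right-hand side has two bonds that the left-hand side lacks: C6-C5 forms and O4-C2 forms. C6-S7 drops to a single bond, and C5-C2, a triple bond on the left, is a double bond in the ring.

The one thing that differs between the members is the group on C2: a trifluoromethyl group in one, a hydroxymethyl group in the other. It sits directly on an atom whose bonds change, on both sides: on an alkyne carbon on the left, on the ring carbon next to O4 on the right. The group's own carbon is the atom bonded to C2, and the fluorines of the one group and the oxygen of the other sit on that carbon, one atom away from C2.

Lower means more negative or less positive, and a lower member is named only where the two differ by more than 1.0 kcal/mol; structures are not part of the comparison: reactants and products are the gas-phase ones in both media; for both members the reaction energy is taken between the separate, relaxed molecules of the two sides, right-hand side less left-hand side; what is compared throughout is the electronic reaction energy at B3LYP-D3(BJ)/def2-SVP.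

Taken in the gas phase, the reaction energy is -65.6 kcal/mol in the trifluoromethyl member's case and -64.8 kcal/mol in the hydroxymethyl member's; the two differ by 0.8 kcal/mol: too close to call.

The trifluoromethyl member's reaction energy in a conductor-like polarizable continuum model of toluene amounts to -63.4 kcal/mol, the hydroxymethyl member's to -62.3 kcal/mol; the two differ by 1.1 kcal/mol, with the trifluoromethyl member the lower.

Run the hydroxymethyl member's reaction forwards and the trifluoromethyl member's backwards, on paper: the energy of that exchange is the hydroxymethyl member's reaction energy less the trifluoromethyl member's.

The shifts from the gas phase to the conductor-like model of toluene are +2.2 kcal/mol (the trifluoromethyl member) and +2.5 kcal/mol (the hydroxymethyl member); with its sign, the difference is +0.8 kcal/mol before and +1.1 kcal/mol after the change, 0.3 kcal/mol apart.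

For this class the count runs over 566 pairs, which draw on 461 reactions: a reaction energy shifts by 2.5 kcal/mol in the median, a difference by 0.3 kcal/mol (sizes only); eight in ten differences change by 0.5 kcal/mol at most; 435 pairs can be ranked in the gas phase, and in the conductor-like model of toluene the ranking is unchanged in 422, reversed in none and lost, as too close, in 13; this pair was itself counted.

For a pair of the class that was not counted, take the difference in the conductor-like model of toluene to be its value in the gas phase: within 0.5 kcal/mol of that value eight times out of ten; the ranking is kept in 422 of 435 ranked pairs; for a single reaction energy the median shift is 2.5 kcal/mol, two times the difference's 0.3 kcal/mol or more; the 0.5 kcal/mol reflects how the differences scatter, not how accurate the continuum model is.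

The rule, applied to this pair, misses by 0.3 kcal/mol, within the 0.5 kcal/mol allowed; in the gas phase no lower member can be named, while in the conductor-like model of toluene the trifluoromethyl member lies lower.

How often such an estimate holds was counted on some computed cases of the class; for further cases it may hold less often.

A basis as small as def2-SVP describes oxidised sulfur poorly. On the same geometries the more reliable ωB97M-V/def2-TZVP gives gas-phase reaction energies of -56.2 kcal/mol for the trifluoromethyl member and -54.8 kcal/mol for the hydroxymethyl member.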